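Which bonds change in `C[C:2](=[O:5])[CH:8]=[C:4]=[O:3].Brc1ccc([C:9]#[CH:6])cc1>>C[c:2]1[o:5][c:9](-c2ccc(Br)cc2)[cH:6][c:4](=[O:3])[cH:8]1`, and what does the calculation give for its barrier?

Two bonds have to be made, O5-C9 and C4-C6. Every link already present in the reactants stays in place, and the remaining changes are changes of bond order. The step drawn here, read from left to right, is a [4+2] cycloaddition of an alpha-oxoketene with an alkyne to a 4H-pyran-4-one.

Take the molecules in turn. The first is `C[C:2](=[O:5])[CH:8]=[C:4]=[O:3]`. Read along its chain: a methyl group sits on C2, and C2 carries the ketone oxygen O5 by a double bond. A single bond joins C2 to C8, and C8 bears one hydrogen. A double bond joins C8 to C4, the ketene carbon, and C4 carries O3 by a double bond.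

The second molecule is `Brc1ccc([C:9]#[CH:6])cc1`, a terminal alkyne. A triple bond joins C9 and C6. C6 is the end carbon and bears one hydrogen. C9 bears a phenyl ring with a bromine atom para to the alkyne.

The ketone oxygen O5 bonds to the aryl-bearing carbon C9, and the ketene carbon C4 bonds to the end carbon C6. In the part that came from the ketone, O5-C2 drops to a single bond and C2-C8 rises to a double bond. In the ketene part, C8-C4 drops to a single bond. In the alkyne part, the triple bond C9-C6 becomes a double bond.

New in `C[c:2]1[cH:8][c:4](=[O:3])[cH:6][c:9](-c2ccc(Br)cc2)[o:5]1` is a six-membered ring of O5, C2, C8, C4, C6 and C9. In it C2 bears the methyl group, C9 the bromophenyl ring, C4 the exocyclic oxygen O3, and C8 and C6 one hydrogen each.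

Barriers from the separated molecules, in electronic energy, in the gas phase, on geometries optimised at B3LYP-D3(BJ)/def2-SVP. At B3LYP-D3(BJ)/def2-SVP this step's barrier is 10.8 kcal/mol, at B3LYP-D3(BJ)/def2-TZVP 13.7 kcal/mol: a move by +2.9 kcal/mol. The 127 steps of its class computed alike show +3.4 kcal/mol in the median for that change, eight of ten between +2.9 kcal/mol and +4.1 kcal/mol: this step lies at the lower edge of that span. For a next step of this class computed alike: add the class's median to the barrier at B3LYP-D3(BJ)/def2-SVP and allow for 0.7 kcal/mol: in eight of ten or more of these steps the sum lay that near the barrier at B3LYP-D3(BJ)/def2-TZVP. For this step the sum is 14.2 kcal/mol and the barrier at B3LYP-D3(BJ)/def2-TZVP 13.7 kcal/mol: 0.5 kcal/mol apart, within the allowance; with nothing added the two barriers lie 2.9 kcal/mol apart; this step is one of the 127 steps counted.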